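For `CC(=O)[C:6]#[C:1][CH2:5][O:2][CH:7]=[CH2:4]>>CC(=O)[C:6]([CH2:4][CH:7]=[O:2])=[C:1]=[CH2:5]`, the bond C4-C6 has to be made and the bond O2-C5 has to be broken: what else changes at the labelled atoms?

As drawn, from left to right, this step is a propargyl Claisen-type [3,3]-sigmatropic rearrangement to an allene.

Start with the reactant, a single open chain. Its vinyl group holds C4, a terminal methylene carbon, double-bonded to C7, and C7 bears one hydrogen and O2. O2 is an ether oxygen, with C5, a methylene carbon, as its other neighbour. C5 is bonded to C1, and C1 is joined by a triple bond to C6. C6 bears an acetyl group, a carbonyl carbon with a methyl group on it; the bonds within that group stay as drawn in both structures.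

The six labelled atoms run along the chain as C4, C7, O2, C5, C1, C6. The bond to be made joins the two ends of that run, and the bond to be broken lies in its middle. At the saddle point these six reacting atoms form a ring.

C4-C6 forms, a new carbon-carbon bond between the methylene end of the vinyl group and the alkyne carbon that bears the acetyl group. O2-C5 breaks, and the ether link is gone. Four further bonds change their order. C7-O2 rises to a double bond and C4-C7 drops to a single bond: that end of the chain is now an aldehyde, with C7 bearing O2 and its hydrogen, and C4 is a methylene carbon between C7 and C6. C5-C1 rises to a double bond and C1-C6 drops to a double bond: C1 now stands between two double bonds, to C5 and to C6, in the allene. C5 is a terminal methylene carbon, and C6 bears the acetyl group and C4.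

Both barriers count from the reactant at its lowest located minimum, at B3LYP-D3(BJ)/def2-SVP in the gas phase, with geometries and harmonic frequencies of that level; in this class one molecule passes through the saddle point.

The energy that vibrations keep at absolute zero, the zero-point energy, differs between starting point and saddle point: that difference is added.

The barrier goes from 22.8 kcal/mol in electronic energy to 22.1 kcal/mol with zero-point energy: by -0.7 kcal/mol.

177 reactions of the class are counted: their median correction is -1.8 kcal/mol, and four of five run from -2.0 kcal/mol to -1.1 kcal/mol.

What to try on a further reaction of the class: take off 1.8 kcal/mol, allow a margin of 0.7 kcal/mol; at least four cases in five stayed inside that.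

For this reaction the median correction gives 21.0 kcal/mol, the computed barrier 22.1 kcal/mol: a gap of 1.1 kcal/mol, outside the margin.

How often such an estimate holds was counted on some computed cases of the class; for further cases it may hold less often.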